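In `C[B:1](C)[C@H:7]1[CH:5]=[CH:9][CH:2]=[C:3]1C1CC1>>C[B:1](C)[C@@H:5]1[CH:7]=[C:3](C2CC2)[CH:2]=[CH:9]1`, the bond to be made is B1-C5 and the bond to be broken is B1-C7.

The step drawn here, read from left to right, is a [1,5]-sigmatropic shift of a boryl group around a cyclopentadiene ring.

What does the reactant hold? It is a cyclopentadiene: a five-membered carbon ring with two double bonds and one saturated ring carbon. That saturated carbon is C7, which bears one hydrogen and the boron atom B1. Boron has three neighbours: two methyl groups and C7. The double bonds of the ring are C5-C9 and C2-C3. C5, C9 and C2 each carry one hydrogen, and C3 carries a cyclopropyl group.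

Where does the boron go? C7 has two ring neighbours, C3 and C5. C3 bears the cyclopropyl group, C5 bears a hydrogen, and B1 ends on C5. The hydrogen on C7 stays on C7, and the hydrogen on C5 stays on C5. The methyl groups on boron and the bonds of the cyclopropyl ring are drawn alike on both sides.

What becomes of the double bonds of the ring? C5-C9 drops to a single bond, and C2-C3 drops to a single bond. C7-C3 rises to a double bond, and C9-C2 rises to a double bond.

What is new in the product? The product `C[B:1](C)[C@H:5]1[CH:9]=[CH:2][C:3](C2CC2)=[CH:7]1` is again a cyclopentadiene. Its saturated ring carbon is C5, which bears one hydrogen and the boron with its two methyl groups. C3 still bears the cyclopropyl group, and its double bond now runs to C7.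

In this class one molecule passes through the saddle point; level, geometries and harmonic frequencies: B3LYP-D3(BJ)/def2-SVP; an ideal gas, 298.15 K, 1 atm; barriers count from the reactant at its lowest located minimum.

From electronic to Gibbs free energy a barrier adds three changes: zero-point energy, thermal enthalpy, and entropy times minus the temperature.

In electronic energy 3.6 kcal/mol, in free energy 4.2 kcal/mol: this reaction's correction comes to +0.6 kcal/mol.

One molecule keeps its translation and nearly all its rotation: the entropy term alone comes to +1.3 kcal/mol.

In the 46 reactions counted for this class the median correction is +0.8 kcal/mol, four in five from +0.3 kcal/mol to +1.2 kcal/mol; here it lies inside that range.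

For a further reaction of the class: its electronic barrier plus 0.8 kcal/mol, margin 0.5 kcal/mol: enough in at least four of five counted reactions.

3.6 kcal/mol plus 0.8 kcal/mol makes 4.4 kcal/mol; computed: 4.2 kcal/mol; the gap, 0.2 kcal/mol, lies inside the margin.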